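Start with the groups beside the reacting atoms in this drawing: `CS[C:1]1=[CH:9][C@H:7]2[C:8](Cl)=[CH:4][C@@H:11]1[C:2](=O)[O:5]2>>O=[C:2]=[O:5].CS[c:1]1[cH:11][cH:4][c:8](Cl)[cH:7][cH:9]1`. As drawn, from left to right, this step is a retro-Diels-Alder loss of carbon dioxide from the bicyclic adduct of a 2-pyrone and an alkyne. What sits at C7? One hydrogen, the oxygen O5 and two carbons, C9 and C8, and C8 carries the chlorine. What sits at C11? One hydrogen, the carbonyl carbon C2 and two carbons, C4 and C1, and C1 carries the methylthio group. You can now see C7 and C11 as the two bridgeheads of the reactant, joined by three bridges of two atoms each: C1 with C9, C8 with C4, and O5 with C2. Which bonds break? Two of them, C11-C2 and C7-O5. C2 already holds its carbonyl oxygen, and O5-C2 rises to a double bond, giving carbon dioxide. And the other product? The six carbons C1, C9, C7, C8, C4 and C11 make up its benzene ring, with the chlorine on C8 para to the methylthio group on C1. C11-C4, C11-C1, C8-C7 and C7-C9 each gain double-bond character.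

No structure was relaxed in a solvent model: each such model acts on the gas-phase geometries as they are; a barrier is counted from the reactant at its lowest located minimum; barriers are told in electronic energy, at B3LYP-D3(BJ)/def2-SVP. For this step the calculation gives a barrier of 13.1 kcal/mol in the gas phase and of 12.1 kcal/mol in a conductor-like polarizable continuum model of acetonitrile, a shift of -1.0 kcal/mol with the change of medium. Across the 367 steps counted in this class, the shift of the barrier has -1.0 kcal/mol as its median and -1.8 kcal/mol to -0.2 kcal/mol as the span of eight in ten; this step, itself counted, lies within that span. If a further step of this class is in question, the barrier in the gas phase less 1.0 kcal/mol serves as the estimate of the one in the conductor-like model of acetonitrile, the margin being 0.8 kcal/mol, the farthest that the span runs from its median; such a margin leaves the continuum model's own error aside; with 0.8 kcal/mol of margin on 1.0 kcal/mol, eight cases of ten share the sign of the shift, while its size runs from -1.8 kcal/mol to -0.2 kcal/mol. Put to this step, the rule gives 13.1 kcal/mol less 1.0 kcal/mol, or 12.1 kcal/mol: to the tenth the barrier computed in the conductor-like model of acetonitrile; without the 1.0 kcal/mol of the rule the gap is 1.0 kcal/mol.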